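`CC(C)(C)[N:9]=[N+:8]=[N-:4].C[C:7]#[C:5]Br>>CC(C)(C)[n:9]1[n:8][n:4][c:7](C)[c:5]1Br`

`C[Si](C)(C)[N:9]=[N+:8]=[N-:4].C[C:7]#[C:5]Br>>C[Si](C)(C)[n:9]1[n:8][n:4][c:7](C)[c:5]1Br`

One class holds both reactions shown: taken from left to right as drawn, either one is a 1,3-dipolar cycloaddition of an azide to an alkyne.

The tert-butyl member and the trimethylsilyl member share one alkyne on the left-hand side, with a methyl group on C7 and a bromine atom on C5, and each has an azide chain of three nitrogen atoms, N9, N8 and N4, with N4 at its open end. Beside the alkyne, the left-hand side of the tert-butyl member holds `CC(C)(C)[N:9]=[N+:8]=[N-:4]`, and that of the trimethylsilyl member holds `C[Si](C)(C)[N:9]=[N+:8]=[N-:4]`. The right-hand side of each is a single molecule, `CC(C)(C)[n:9]1[n:8][n:4][c:7](C)[c:5]1Br` in the tert-butyl member and `C[Si](C)(C)[n:9]1[n:8][n:4][c:7](C)[c:5]1Br` in the trimethylsilyl member, with a ring of five atoms in the sequence N9, N8, N4, C7, C5. The right-hand side has two bonds that the left-hand side lacks: N9-C5 and N4-C7. What is gone is the triple bond C5-C7 and the double bonds N9-N8 and N8-N4; these three pairs of atoms stay linked as bonds of the ring. The one group changed from member to member is the group on N9, tert-butyl in one and trimethylsilyl in the other. On both sides it sits directly on N9, an atom whose bonds change: at the end of the azide chain on the left-hand side, and on the ring atom between N8 and C5 on the right-hand side.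

One definition serves both members: right-hand side less left-hand side, taken between the separate, relaxed molecules of the two sides; reactants and products keep the structures optimised at B3LYP-D3(BJ)/def2-SVP, at whichever level their energy is computed; lower means more negative or less positive, and a lower member is named only where the two differ by more than 1.0 kcal/mol; neither the kind of energy nor the medium changes: each number is an electronic reaction energy in the gas phase.

The reaction energies at B3LYP-D3(BJ)/def2-SVP are -73.3 kcal/mol (the tert-butyl member) and -69.2 kcal/mol (the trimethylsilyl member): the tert-butyl member is lower in reaction energy by 4.1 kcal/mol.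

At ωB97M-V/def2-TZVP the reaction energy of the tert-butyl member is -73.9 kcal/mol and that of the trimethylsilyl member -69.7 kcal/mol; the two differ by 4.2 kcal/mol, with the tert-butyl member the lower.

Run the trimethylsilyl member's reaction forwards and the tert-butyl member's backwards, on paper: the energy of that exchange is the trimethylsilyl member's reaction energy less the tert-butyl member's.

Putting ωB97M-V/def2-TZVP in place of B3LYP-D3(BJ)/def2-SVP shifts the tert-butyl member's reaction energy by -0.6 kcal/mol and the trimethylsilyl member's by -0.5 kcal/mol: the difference goes from +4.1 kcal/mol to +4.2 kcal/mol, a change of 0.1 kcal/mol.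

For this class the count runs over 420 pairs, which draw on 327 reactions: a pair's difference changes by a median of 0.4 kcal/mol, against 0.6 kcal/mol for a reaction energy alone, both as sizes; in eight pairs out of ten the change is 0.8 kcal/mol or less; 264 pairs can be ranked at B3LYP-D3(BJ)/def2-SVP, and at ωB97M-V/def2-TZVP the ranking is unchanged in 237, reversed in none and lost, as too close, in 27; this pair is part of that count.

For a pair of the class that was not counted, the difference at B3LYP-D3(BJ)/def2-SVP is kept as the estimate at ωB97M-V/def2-TZVP, with 0.8 kcal/mol either way covering eight cases out of ten; in 237 of the 264 ranked pairs the lower member stays the same; single reaction energies are shifted more, but less than twice as much: 0.6 kcal/mol against 0.4 kcal/mol in the median; agreement between the two settings is counted; the accuracy of either level is a separate matter.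

For this pair the rule is off by 0.1 kcal/mol, a miss within the 0.8 kcal/mol that covers eight pairs in ten; the tert-butyl member stays the lower member, at B3LYP-D3(BJ)/def2-SVP and at ωB97M-V/def2-TZVP.

How often such an estimate holds was counted on some computed cases of the class; for further cases it may hold less often.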